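How high is the barrier in this carbamate? On the board we have `C1CN(C[C@@H:5]([CH2:8][N:1]([C:6](=[O:3])[O:7]C)[CH3:4])[OH:2])CCC1CNC(=O)c1cccc2c1nc(C(C)C)[nH]2`, and the moving part is C6-N1. The carbonyl carbon C6 holds O3 and O7, and N1 carries the methyl C4 and the methylene C8. What happens here is a turn around the carbon-nitrogen bond of a carbamate. From C8 the chain runs to C5, which bears the hydroxyl O2, and on through a methylene to a piperidine nitrogen. The origin of both geometries and energies is OrbMol v2, a neural network potential.

The forecaster began with the lone pair on N1 feeding into the carbonyl, which gave C6-N1 partial double-bond character, and noted that O7 competed for C6, which pointed to a moderate barrier somewhat below that of a comparable tertiary amide. The methyl C4 and the methylene C8 both looked small at the point of attachment, so the two planar forms seemed close in energy and crowding seemed to add little. The hydroxyl on C5 was the complication, since with C8 on the side of O3 it could reach the carbonyl oxygen through a hydrogen-bonded ring, deepen the starting minimum and raise the barrier a little. At the saddle, though, N1 was thought to pyramidalise and turn its lone pair out of conjugation, leaving a more basic nitrogen that could win back part of that cost, while the hydroxyl might instead stay with the piperidine nitrogen and leave the carbamate alone. Weighing these effects, the forecaster settled on a figure slightly above a plain gas-phase carbamate value. Loss of conjugation at the saddle was taken to stretch C6-N1 to almost a single-bond length and to pull C6-O3 in slightly.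

Now to the numbers. The potential approximates ωB97M-V with def2-TZVPD. We start at the first minimum and follow the bond round. Numbers mean gas-phase electronic energy, counted from the starting minimum, where nothing else is named. We read off a climb of 17.5 kcal/mol in electronic energy to the saddle point. The barrier belongs to a single starting conformer. Beside it we write a free energy barrier of 18.0 kcal/mol at 298 K (Grimme's treatment of low modes). For the barrier in electronic energy the forecast stood at 16.0 kcal/mol, 1.5 kcal/mol too low. End minus start is 0.3 kcal/mol in electronic energy, too little to call one the lower. The side of O3 is held by C8 at the outset and by C4 at the finish. At the top both groups on N1 lean toward O3, one on each face of the carbonyl plane.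

Now the atoms around the axis. C6-N1 runs from 1.36 Å at the outset to 1.42 Å at the top and to 1.36 Å at the finish. For the axis at the saddle point the guess was 1.44 Å, 0.02 Å too long. The angle sum at N1 moves from 359° through about 340° at the top to 360°. C6-O3 is 1.21 Å at all three points. The group joined through C8-C5 turns as well. The dihedral angle N1-C8-C5-O2 reads 131° at the top, against about 170° at the outset and about 170° at the finish. Just one of the two paths over the top was computed.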